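Start with what is drawn. The azide is `Cc1ccc([N:5]=[N+:7]=[N-:9])cc1`, with the aryl ring on N5 and with N9 as the terminal atom of a chain of three nitrogens. The second molecule is `C/[CH:3]=[CH:6]\[N+](=O)[O-]`, where C3 carries the methyl group, C6 carries the nitro group, and these two carbons share the double bond.

What can these two molecules do? Each end of the nitrogen chain must bond to one alkene carbon, and a ring of five atoms closes. You can pair the ends in two ways. In one pairing, N5-C6 and N9-C3 form: this is the nitro-bearing carbon at substituted nitrogen path, and it leads to `Cc1ccc([N:5]2[N:7]=[N:9][C@H:3](C)[C@@H:6]2[N+](=O)[O-])cc1`. In the other pairing, N5-C3 and N9-C6 form: this is the nitro-bearing carbon at terminal nitrogen path, and it leads to `Cc1ccc([N:5]2[N:7]=[N:9][C@H:6]([N+](=O)[O-])[C@@H:3]2C)cc1`. The question is which nitrogen ends up on C6.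

What might one expect from the structures alone? The forecaster reasoned that the filled orbital of the azide and the empty orbital of the alkene would govern the pairing. The forecaster thought that the filled orbital would have its largest lobe on N5. The forecaster reasoned that the nitro group would push the largest lobe of the empty orbital onto C3. Pairing those two lobes should put N5 on C3 and N9 on C6. The forecaster expected that the nitro-bearing carbon at terminal nitrogen path would have the lower barrier. It expected a clear gap between the two barriers as well.

Before any energy, the ground rules: unless the sentence names something else, read every energy as electronic energy at ωB97M-V/def2-TZVP on geometries from B3LYP-D3(BJ)/def2-SVP in the gas phase and every barrier as measured from the separated molecules. Now the two barriers: the blind forecast that the nitro-bearing carbon at terminal nitrogen path would have the lower barrier holds: the barrier in electronic energy above the separated molecules at ωB97M-V/def2-TZVP//B3LYP-D3(BJ)/def2-SVP in the gas phase on the nitro-bearing carbon at substituted nitrogen path, 18.1 kcal/mol, is higher than that on the nitro-bearing carbon at terminal nitrogen path, 16.9 kcal/mol. As for the size of the gap, the blind forecast of 2.5 kcal/mol for the gap by which the nitro-bearing carbon at terminal nitrogen path would lie below the other, both barriers taken in electronic energy above the separated molecules at ωB97M-V/def2-TZVP//B3LYP-D3(BJ)/def2-SVP in the gas phase, came out 1.3 kcal/mol too large, which counts as a hit.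

Where does that leave the fork? The nitro-bearing carbon at terminal nitrogen path is favoured over the nitro-bearing carbon at substituted nitrogen path, of the paths computed. How far apart do the two transition states stand? The barrier in electronic energy above the separated molecules at ωB97M-V/def2-TZVP//B3LYP-D3(BJ)/def2-SVP in the gas phase of the nitro-bearing carbon at substituted nitrogen path lies 1.2 kcal/mol above that of the nitro-bearing carbon at terminal nitrogen path.

Now open up the two transition states and ask how their bonds stand. A word on terms comes first: by bond order is meant the Wiberg bond order in the IAO basis, by charge the IAO charge, at B3LYP-D3(BJ)/def2-SVP. The transition state is early in both paths. The two paths are about the same in the mean share of their change in bond order that the two forming bonds have made and the charge on N5, all at the transition state.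

Spend your attention on what differs. How evenly do the two new bonds form on each path? The synchronicity at the transition state of the nitro-bearing carbon at terminal nitrogen path, 0.95, is larger than that at the transition state of the nitro-bearing carbon at substituted nitrogen path, 0.79. Look at the bonds one pairing at a time: at the transition state of the nitro-bearing carbon at substituted nitrogen path, N9-C3 is further along than N5-C6. Turn to the other pairing, and N5-C3 and N9-C6 are about equally far along at the transition state of the nitro-bearing carbon at terminal nitrogen path.

Where does the charge sit? Take C6 on both paths, and you find a charge of -0.13 e on C6 at the transition state of the nitro-bearing carbon at terminal nitrogen path and a charge of -0.10 e on C6 at the transition state of the nitro-bearing carbon at substituted nitrogen path. On C3 you see a charge of -0.06 e on C3 at the transition state of the nitro-bearing carbon at terminal nitrogen path and a charge of -0.09 e on C3 at the transition state of the nitro-bearing carbon at substituted nitrogen path. At N9 the values are a charge of -0.13 e on N9 at the transition state of the nitro-bearing carbon at terminal nitrogen path and a charge of -0.15 e on N9 at the transition state of the nitro-bearing carbon at substituted nitrogen path.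

What about the finished rings? The reaction energy in electronic energy between the separate, relaxed molecules of the two sides at ωB97M-V/def2-TZVP//B3LYP-D3(BJ)/def2-SVP in the gas phase on the nitro-bearing carbon at substituted nitrogen path, -33.8 kcal/mol, is lower than that on the nitro-bearing carbon at terminal nitrogen path, -28.7 kcal/mol. Finally, the barrier in electronic energy above the separated molecules at B3LYP-D3(BJ)/def2-SVP in the gas phase on the nitro-bearing carbon at terminal nitrogen path, 11.7 kcal/mol, and that on the nitro-bearing carbon at substituted nitrogen path, 11.7 kcal/mol, are about the same.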